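How high is the barrier for `O=[N+]([O-])c1cccc([C:4]2=[CH:1][CH2:9][S:3][CH:7]=[CH:5]2)c1>>O=[N+]([O-])c1cccc(/[C:4]([CH:1]=[CH2:9])=[CH:5]/[CH:7]=[S:3])c1`, and how far along the path does its transition state sit?

The forecaster thought of sulfur as the key atom on seeing these two structures. It reasoned that a carbon-sulfur single bond would be long and comparatively weak, and it expected that bond to be cheap to stretch.

As drawn, from left to right, this step is a six-electron ring opening of a 2H-thiopyran, in which the bond from sulfur to the saturated ring carbon breaks, to an open-chain thiocarbonyl compound with a cis middle double bond.

Let us read the drawing slowly, as you would at your desk. The six-membered ring of the reactant holds S3, C7, C5, C4, C1 and C9, with double bonds between C1 and C4 and between C5 and C7. The nitrophenyl group stands on C4. C9 is the saturated ring carbon, joined to S3 and to C1. In the step S3-C9 breaks. C9-C1, C4-C5 and S3-C7 each rise to a double bond, while C1-C4 and C5-C7 drop to single bonds. C1 and C9 form the vinyl end of the open chain, and C7 and S3 form its thiocarbonyl end.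

Now back to the reasoning. The forecaster argued that a carbon-sulfur double bond would be a poor sink for the electrons. It concluded that the open chain should be less stable than the ring. It expected the loss of a ring bond and the gain of a thiocarbonyl group and a conjugated triene to carry a definite cost at the transition state, and it expected the soft and easily stretched bond to moderate that cost. It pictured a central transition state, and it guessed a length for the stretched S3-C9 bond there.

With those expectations written down, we can open the calculation. The setting, unless another is named: electronic energy, ωB97M-V/def2-TZVP//B3LYP-D3(BJ)/def2-SVP, the gas phase, with a barrier measured from the reactant at its lowest located minimum. For this ring opening the calculation finds a barrier that comes to 31.2 kcal/mol in electronic energy above the reactant at its lowest located minimum at ωB97M-V/def2-TZVP//B3LYP-D3(BJ)/def2-SVP in the gas phase. The blind forecast of 31.0 kcal/mol for the barrier in electronic energy above the reactant at its lowest located minimum at ωB97M-V/def2-TZVP//B3LYP-D3(BJ)/def2-SVP in the gas phase came out 0.2 kcal/mol too low, which counts as a hit. The saddle point itself carries a single imaginary frequency of 200i cm-1, and along the path the bonds change in one stage. Beyond it lies the open chain, with a reaction energy that comes to 20.4 kcal/mol in electronic energy between the reactant and the product, each at its lowest located minimum at ωB97M-V/def2-TZVP//B3LYP-D3(BJ)/def2-SVP in the gas phase.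

Now turn to the bond that breaks. The path opens with S3-C9 measuring 1.84 Å at the reactant end of the path and arrives at S3-C9 measuring 2.64 Å at the transition state. The forecast of 2.35 Å for S3-C9 came out 0.29 Å too short.

To follow the other bonds we need one more definition. By bond order is meant the Wiberg bond order in the IAO basis, by charge the IAO charge, at B3LYP-D3(BJ)/def2-SVP. The bond that breaks stands at an S3-C9 bond order of 0.28 at the transition state. The bonds bound for double bonds show an S3-C7 bond order of 1.62, a C9-C1 bond order of 1.62 and a C4-C5 bond order of 1.43. The bonds bound for single bonds show a C1-C4 bond order of 1.24 and a C5-C7 bond order of 1.33.

Next come the charges at the two ends of the breaking bond. S3 carries 0.19 e on S3 at the reactant end of the path, then -0.02 e on S3 at the transition state. C9 carries -0.32 e on C9 at the reactant end of the path, then -0.21 e on C9 at the transition state.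

That leaves your second question, how far along the path the saddle point sits. S3-C9 has made 77% of its change in bond order. The blind forecast that the transition state would be central does not hold: the saddle point is late.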